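`[CH3:2][OH:3].N#Cc1cccc([C:8](C(F)(F)F)=[O:6])c1`

One group on one atom separates these two reactions: the group on C8 of the ketone. In one member C8 carries a 3-cyanophenyl group, as in `N#Cc1cccc(C(=O)C(F)(F)F)c1`; in the other it carries a difluoromethyl group, as in `O=C(C(F)F)C(F)(F)F`. Each ketone meets the alcohol `CO`, and the step, drawn here for the 3-cyanophenyl member, is `[CH3:2][OH:3].N#Cc1cccc([C:8](C(F)(F)F)=[O:6])c1>>[CH2:2]=[O:3].N#Cc1cccc([C@@H:8](C(F)(F)F)[OH:6])c1`.

What can be read off the drawing? H2 leaves C2 and arrives at C8, while H3 leaves O3 and arrives at O6. Two bonds form, H2-C8 and H3-O6, and two break, H2-C2 and O3-H3. C2-O3 rises to a double bond and C8-O6 drops to a single bond. The varied group therefore sits directly on an atom that gains a bond.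

A sceptic needs three things before saying anything about this change. How high is the barrier in each member? What does each transition state look like, at C8 and at the bonds around it? Where does each step end?

What follows is electronic energy at ωB97M-V/def2-TZVP on geometries from B3LYP-D3(BJ)/def2-SVP in the gas phase wherever nothing else is named, with each barrier counted from the separated molecules. The height comes first: in the calculation, from the difluoromethyl member to the 3-cyanophenyl member the barrier in electronic energy above the separated molecules at ωB97M-V/def2-TZVP//B3LYP-D3(BJ)/def2-SVP in the gas phase goes up by 6.1 kcal/mol, from 23.5 kcal/mol to 29.6 kcal/mol.

A pair of barriers says nothing yet about the saddle points themselves, and for those the terms need fixing. Charges are IAO charges and bond orders are Wiberg bond orders in the IAO basis, at B3LYP-D3(BJ)/def2-SVP. Where on the path does each saddle point stand? The transition state is central in both members.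

The next thing to test is H2-C8, the new bond on the atom that bears the varied group. How does it compare with the other forming bond? At the transition state of the difluoromethyl member, H2-C8 and H3-O6 are about equally far along. Then comes H2-C2, the bond that gives up the same hydrogen: at the transition state of the difluoromethyl member, H2-C2 and H2-C8 are about equally far along. And what of H3, passing from O3 to O6? At the transition state of the difluoromethyl member, H3-O6 and O3-H3 are about equally far along. Turning to the other ketone, H2-C8, H3-O6, H2-C2 and O3-H3 are about equally far along at the transition state of the 3-cyanophenyl member.

Do the two members part anywhere among the moving hydrogens and their neighbours, or in the overall progress of the bonds? The two members are about the same in the mean share of their change in bond order that the four forming and breaking bonds have made, the charge on H2, the charge on C2, the charge on O3, the charge on H3, the charge on O6 and the synchronicity, all at the transition state.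

One atom is still unchecked: C8, where the group was exchanged. What charge does it carry at each saddle point? The charge on C8 at the transition state of the 3-cyanophenyl member, 0.20 e, is more positive than that at the transition state of the difluoromethyl member, 0.17 e.

The products have to be asked about as well, with each ketone now reduced at C8. Where does each step end? The reaction energy in electronic energy between the separate, relaxed molecules of the two sides at ωB97M-V/def2-TZVP//B3LYP-D3(BJ)/def2-SVP in the gas phase for the 3-cyanophenyl member, 0.1 kcal/mol, is higher than that for the difluoromethyl member, -7.3 kcal/mol.

A last test concerns how far the barrier effect hangs on the method: the barrier in electronic energy above the separated molecules at B3LYP-D3(BJ)/def2-SVP in the gas phase for the 3-cyanophenyl member, 20.5 kcal/mol, is higher than that for the difluoromethyl member, 13.4 kcal/mol.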